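In `C[C:8](CF)=[O+:2][BH3-:1]>>C[C@H:8](CF)[O:2][BH2:1]`, the bond H1-C8 has to be made and the bond B1-H1 has to be broken. The step drawn here, read from left to right, is a hydride shift from boron to carbon in the Lewis adduct of a borane and a carbonyl compound. The reactant is the adduct of borane and fluoroacetone: O2, the carbonyl oxygen, is bonded to B1 and carries a formal positive charge, while B1 bears H1 and two further hydrogens and carries a formal negative charge. C8, the carbonyl carbon, bears a methyl group and a fluoromethyl group besides its double bond to O2. In the product, C8-O2 drops to a single bond, and neither O2 nor B1 carries a formal charge. C8 bears four different groups, methyl, fluoromethyl, the former H1 and O2, and is drawn with a defined configuration. The product is an alkoxyborane with two hydrogens on B1. A barrier is counted from the reactant at its lowest located minimum; every structure stays as optimised in the gas phase; a solvent model changes the energy alone; one level serves throughout, B3LYP-D3(BJ)/def2-SVP, and the energies are electronic. This step has a barrier of 19.1 kcal/mol in a conductor-like polarizable continuum model of acetonitrile and one of 19.6 kcal/mol in the SMD (solvation model based on density) continuum model of acetonitrile; the shift with the change of model is +0.5 kcal/mol. Looking at all 257 counted steps of this class, the shift of the barrier has +0.6 kcal/mol as its median and +0.3 kcal/mol to +0.8 kcal/mol as the span of eight in ten; this step is one of the counted; it lies within that span. Should a further step of the class come up, its barrier in the conductor-like model of acetonitrile plus 0.6 kcal/mol stands for the one in the SMD model of acetonitrile, the margin being 0.3 kcal/mol (so far does the span reach from its median); that margin is on the change of model alone. This step's barrier by the rule is 19.1 kcal/mol plus 0.6 kcal/mol, which is 19.7 kcal/mol; the barrier computed in the SMD model of acetonitrile is 19.6 kcal/mol, a distance of 0.1 kcal/mol, inside the margin; without the 0.6 kcal/mol of the rule the gap is 0.5 kcal/mol.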